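Which bonds have to be made and broken in `C[SiH:9](C)[C:4](c1ccncc1)=[O:2]>>C[SiH:9](C)[O:2][C:4]c1ccncc1`? As drawn, from left to right, this step is a 1,2-shift of silicon from carbon to oxygen in an acylsilane. You read the answer from the labels: Si9-O2 forms, and Si9-C4 breaks. What do you have on the left? Silicon Si9 carries two methyl groups and one hydrogen, and its fourth bond goes to the carbonyl carbon C4. That carbon has a double bond to O2, and its third partner is a carbon of a pyridine ring, the one opposite the ring nitrogen. And on the right? Here O2 stands between Si9 and C4, with a bond to each of them, and C4-O2 drops to a single bond. How many bonds can you count at C4 on this side? Two: one to O2 and one to the same ring carbon. C4 bears no hydrogen and no formal charge as drawn. What kind of centre is that? A carbene carbon. The product is a siloxycarbene, with its dimethylsilyl group on O2. Electronic energies in the gas phase are used throughout; each reaction energy is taken between the reactant and the product, each at its lowest located minimum; the geometries come from B3LYP-D3(BJ)/def2-SVP and stay the same at both levels. From B3LYP-D3(BJ)/def2-SVP to B3LYP-D3(BJ)/def2-TZVP this step's reaction energy goes from 31.2 kcal/mol to 27.6 kcal/mol; that is a shift of -3.6 kcal/mol. Over 105 counted steps of this class, the median shift is -3.7 kcal/mol and eight of ten fall between -4.2 kcal/mol and -3.3 kcal/mol; this step is among those counted and lies inside that span. With a further step of this class in hand, take 3.7 kcal/mol off its reaction energy at B3LYP-D3(BJ)/def2-SVP to estimate the one at B3LYP-D3(BJ)/def2-TZVP, with a margin of 0.5 kcal/mol (how far the span above reaches from its median); the margin is on the shift between the two levels alone, not on how accurate either level is. Worked on this step, 31.2 kcal/mol less 3.7 kcal/mol makes 27.5 kcal/mol; the calculation at B3LYP-D3(BJ)/def2-TZVP has 27.6 kcal/mol, a gap of 0.1 kcal/mol, inside the margin.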